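The question is how the step `FC(F)[CH2:4][OH:6].C/[N:7]=[CH:2]/c1ccoc1>>FC(F)[CH:4]=[O:6].C[NH:7][CH2:2]c1ccoc1` runs along its path and how high its barrier stands.

The step drawn here, read from left to right, is an uncatalysed transfer of two hydrogens from an alcohol to an imine.

At the reactant end of the path, the alcohol `FC(F)[CH2:4][OH:6]` holds H6 on O6 and H4 on C4, and C4 is also bonded to a carbon that bears two fluorines. The imine `C/[N:7]=[CH:2]/c1ccoc1` has a double bond between C2 and N7, with a methyl group on N7 and a ring on C2. That ring has five atoms, one of them oxygen. The two hydrogens sit on neighbouring atoms of the alcohol, O6 and C4, and the two atoms that take them up, N7 and C2, are neighbours in the imine. Two bonds must form, H4-C2 and H6-N7, and two must break, H4-C4 and O6-H6. As drawn, H6 passes from O6 to N7 and H4 passes from C4 to C2. C4-O6 rises to a double bond in the aldehyde `O=CC(F)F`, and C2-N7 drops to a single bond in the amine `CNCc1ccoc1`. What stays open is the order of these changes, the place of the transition state and its height.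

Here the level is B3LYP-D3(BJ)/def2-SVP in the gas phase, energies are told in electronic energy and a barrier is measured from the complex of the two partners, save where something else is named. By bond order is meant the Wiberg bond order in the IAO basis.

Atoms H6 and H4 are the ones to look at: 1% into the stretch of the path in which the bonds change, the electronic energy at B3LYP-D3(BJ)/def2-SVP in the gas phase stands at 17.2 kcal/mol above the complex of the two partners; H4-C2 is 1.90 Å long (bond order 0.05), H6-N7 is 1.57 Å long (0.18), H4-C4 is 1.10 Å long (0.88), O6-H6 is 1.00 Å long (0.70).

Do the bonds change together or one after the other? Along the path H6-N7 changes before H4-C2, and along the path H4-C4 lags behind O6-H6.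

Where does the transition state lie? The transition state comes at 45% of the stretch of the path in which the bonds change.

How high does it stand? The calculation arrives at a barrier that comes to 36.0 kcal/mol above the complex of the two partners, in electronic energy at B3LYP-D3(BJ)/def2-SVP in the gas phase. Beside it stands a barrier that comes to 40.7 kcal/mol above the complex of the two partners, in electronic energy at ωB97M-V/def2-TZVP//B3LYP-D3(BJ)/def2-SVP in the gas phase.

How far have the bonds changed there on average? At the transition state the four forming and breaking bonds stand, on average, at 58% of their change in bond order; under 40% counts as early and over 60% as late, so it is central; the per cent of the stretch measures something else, the place on the way.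

Which bonds have come further at that point? At the transition state, O6-H6 is further along than H4-C2, and at the transition state, H6-N7 is further along than H4-C4. And the two bonds to H4? At the transition state, H4-C4 and H4-C2 are about equally far along. And O6-H6 beside H6-N7? O6-H6 and H6-N7 are about equally far along at the transition state.

The path runs in one stage.

C2 and N7 are the atoms to look at next: 73% into the stretch of the path in which the bonds change, the electronic energy at B3LYP-D3(BJ)/def2-SVP in the gas phase stands at 26.7 kcal/mol above the complex of the two partners; H4-C2 is 1.16 Å long (bond order 0.76), H6-N7 is 1.02 Å long (0.84), H4-C4 is 1.69 Å long (0.14), O6-H6 is 1.75 Å long (0.07).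

The point at 73% of that stretch is not the path's end: its energy stands 12.2 kcal/mol above the minimum at the product end of the path. The step has a reaction energy of 14.5 kcal/mol between the minima at the two ends of the path, in electronic energy at B3LYP-D3(BJ)/def2-SVP in the gas phase.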